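Bonds made and broken, reading `COc1ccc([C@:5]2(C)[CH:4]=[CH:3][O:2]2)cc1>>COc1ccc(/[C:5](C)=[CH:4]/[CH:3]=[O:2])cc1` by its labels: O2-C5 breaks, and nothing new forms between atoms that start apart. The step drawn here, read from left to right, is a four-electron ring opening of a 2H-oxete. The reactant is a four-membered ring of one oxygen and three carbons. Inside it O2 is bonded to C3 and C5, C3-C4 is the drawn double bond, and C3 and C4 carry one hydrogen each. C5 bears a methyl group and a para-methoxyphenyl group, and it is drawn as a stereocentre. The product is an open-chain aldehyde, with O2 as the carbonyl oxygen on C3 and the aldehyde hydrogen on C3 too. Across the arrow, O2-C3 rises to a double bond. C4-C5 rises to a double bond as well, and C3-C4 drops to a single bond. The stereocentre at C5 is gone, and C4-C5 is drawn with the aryl ring trans to C3. Barriers are told in electronic energy, at B3LYP-D3(BJ)/def2-SVP; a solvent model enters by single points alone, on the geometries optimised in the gas phase; as its zero a barrier has the reactant at its lowest located minimum. This step's barrier is 16.8 kcal/mol in the gas phase and 13.8 kcal/mol in a conductor-like polarizable continuum model of acetonitrile, and the shift is -3.0 kcal/mol. In the class as counted, 318 steps, this change of medium moves the barrier by -1.7 kcal/mol in the median; -2.4 kcal/mol to -0.8 kcal/mol covers eight of ten steps; this step, itself counted, lies below that span. Where a further step of this class comes in, the class's rule gives that step's barrier in the conductor-like model of acetonitrile as the one in the gas phase less 1.7 kcal/mol, the margin being 0.9 kcal/mol (so far does the span reach from its median); such a margin leaves the continuum model's own error aside; at 0.9 kcal/mol the margin is over half of the median's 1.7 kcal/mol: the rule says which way the barrier shifts rather than how far. Worked through for this step, 16.8 kcal/mol less 1.7 kcal/mol equals 15.1 kcal/mol; the barrier computed in the conductor-like model of acetonitrile is 13.8 kcal/mol, and that leaves 1.3 kcal/mol, outside the margin; with nothing taken off the gap would be 3.0 kcal/mol.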